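How high a barrier stands between an aryl radical carbon and the alkene on its own ether side chain? Here is the step as drawn: `n1ccccc1NS(c1ccc(cc1)/N=N/c1cc(Cl)c(OC[CH:5]=[CH2:8])[c:1]c1)(=O)=O>>c1(NS(=O)(=O)c2ccc(/N=N/c3c[c:1]4[C@H:5](COc4c(c3)Cl)[CH2:8])cc2)ccccn1`. In kind, the step is a closure of a five-membered ring by an aryl radical on an allyl group.

On the left, C1 is the ring carbon that carries the unpaired electron, and it bears no hydrogen. It sits right next to the ring carbon that holds the oxygen. A methylene group joins that oxygen to C5, and C5 is double-bonded to C8, the terminal carbon. On the far side of the oxygen-bearing carbon stands the chlorine, and the azo group sits two ring positions along from C1.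

One bond is drawn as new: C5-C1 forms. No bond is drawn as breaking, and C8-C5 falls to a single bond. In the product C5 is a ring member, and C8 hangs off the ring as a methylene end with the unpaired electron.

Two questions come before any energy. How far apart are C5 and C1 in the transition state? And how much has the alkene bond stretched there? The computed structure has C5-C1 measuring 2.31 Å at the saddle, alongside C8-C5 measuring 1.34 Å at the transition state. Set beside that, the drawn double bond has C8-C5 measuring 1.32 Å in the path's first minimum. The new ring has a C5-C1 separation of 1.52 Å at the path's end, with C8-C5 measuring 1.48 Å at the path's end.

Now the cost. For the energies, the zero is the reactant-side minimum, in gas-phase free energy (1 atm, 298 K, Grimme's treatment of low modes). The source of both energies and geometries is OrbMol v2 (a neural network potential). How high is the climb to this saddle point? The ring closure has a barrier that comes to 2.4 kcal/mol. And where does the step finish? This step carries a reaction energy of -33.4 kcal/mol from start to end of the path. The path started from one initial conformer. The potential mimics ωB97M-V with def2-TZVPD.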